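How do these two molecules join, and how high is the barrier on each way?

Let us start with the drawings. The diene is `Br/[CH:7]=[CH:1]/[CH:6]=[CH2:9]`: its end carbon C7 carries the bromine, its other end C9 is a bare methylene, and C1 and C6 stand between them. The dienophile is `COC(=O)[C:2](CO)=[CH2:4]`: C2 carries the ester group and the hydroxymethyl group, and C4 is a bare methylene.

There are two ways to pair these ends, and each closes a ring of six atoms. In the meta paths C9-C2 and C7-C4 form, as drawn in `Br/[CH:7]=[CH:1]/[CH:6]=[CH2:9].COC(=O)[C:2](CO)=[CH2:4]>>COC(=O)[C@@:2]1(CO)[CH2:9][CH:6]=[CH:1][C@@H:7](Br)[CH2:4]1`. In the ortho paths C9-C4 and C7-C2 form, as drawn in `Br/[CH:7]=[CH:1]/[CH:6]=[CH2:9].COC(=O)[C:2](CO)=[CH2:4]>>COC(=O)[C@@:2]1(CO)[C@H:7](Br)[CH:1]=[CH:6][CH2:9][CH2:4]1`. In the ring, C6-C1 rises to a double bond, while C9-C6, C1-C7 and C2-C4 each drop to a single bond. Each pairing comes in two shapes, endo and exo, which gives four paths from the same starting molecules. In the endo paths the methoxycarbonyl group points towards the diene's two inner carbons, and in the exo paths away from them.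

What might one guess from the structures alone? The forecaster reasoned that the ortho paths would press the bromine-bearing C7 against the doubly substituted C2. It argued that each forming bond of a meta path would have one bare partner. The forecaster expected that both meta paths would have barriers below both ortho paths. It thought that the ester group would help the endo meta path by overlapping with the diene. The forecaster expected that endo meta would lie just below exo meta. It reasoned that the endo ortho path would bring the ester group near the bromine on C7. The forecaster expected that exo ortho would therefore lie below endo ortho.

What follows is electronic energy at ωB97M-V/def2-TZVP on geometries from B3LYP-D3(BJ)/def2-SVP in the gas phase, with each barrier counted from the separated molecules, wherever nothing else is named. The blind forecast that the barriers would rise in the order the endo meta path, the exo meta path, the exo ortho path and the endo ortho path stays open: the calculation does not settle it: in rising order of the barrier in electronic energy above the separated molecules at ωB97M-V/def2-TZVP//B3LYP-D3(BJ)/def2-SVP in the gas phase: the endo ortho path, 17.4 kcal/mol, and the exo meta path, 17.9 kcal/mol, and the exo ortho path, 17.9 kcal/mol, and the endo meta path, 18.4 kcal/mol, about the same.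

Now follow each path to its transition state. Bond orders are Wiberg bond orders in the IAO basis, at B3LYP-D3(BJ)/def2-SVP. Begin with the meta pair: C9-C2 has made 27% of its change in bond order at the transition state of the endo meta path, and C7-C4 has made 42% of its change in bond order. At the transition state of the endo meta path, C9-C2 is less advanced than C7-C4, and on average the two forming bonds stand at 34% of their change in bond order at the transition state of the endo meta path. The partner path forms the same two bonds: C9-C2 has made 26% of its change in bond order at the transition state of the exo meta path, and C7-C4 has made 40% of its change in bond order. Taking both bonds at once, on average the two forming bonds stand at 33% of their change in bond order.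

The ortho pair has its own two bonds, C9-C4 and C7-C2. Here C9-C4 has made 47% of its change in bond order at the transition state of the exo ortho path, and C7-C2 has made 22% of its change in bond order. C9-C4 is further along than C7-C2 at the transition state of the exo ortho path, and on average the two forming bonds stand at 34% of their change in bond order at the transition state of the exo ortho path. The endo partner reads alongside it: C9-C4 has made 51% of its change in bond order at the transition state of the endo ortho path, and C7-C2 has made 20% of its change in bond order. At the transition state of the endo ortho path, C9-C4 is further along than C7-C2, and on average the two forming bonds stand at 35% of their change in bond order at the transition state of the endo ortho path. Where do these points stand on the path? The transition state is early in all four paths. And how evenly do the two new bonds form in each case? In rising order of the synchronicity at the transition state: the endo ortho path, 0.56; the exo ortho path, 0.64; the endo meta path, 0.77, and the exo meta path, 0.79, about the same.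

Now set the barriers beside each other. For the ortho pair, the barrier in electronic energy above the separated molecules at ωB97M-V/def2-TZVP//B3LYP-D3(BJ)/def2-SVP in the gas phase of the endo ortho path and that of the exo ortho path lie 0.5 kcal/mol apart, which counts as about the same. The endo ortho path and the exo ortho path lie too close to name a winner. Across the pairing, the barrier in electronic energy above the separated molecules at ωB97M-V/def2-TZVP//B3LYP-D3(BJ)/def2-SVP in the gas phase of the endo ortho path and that of the exo meta path lie 0.5 kcal/mol apart, which counts as about the same. The four paths span a range of 1.0 kcal/mol between the lowest and the highest value of the barrier in electronic energy above the separated molecules at ωB97M-V/def2-TZVP//B3LYP-D3(BJ)/def2-SVP in the gas phase in the series.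

A second set of barriers comes next: a barrier of 10.2 kcal/mol in electronic energy above the separated molecules at B3LYP-D3(BJ)/def2-SVP in the gas phase on the exo meta path and a barrier of 10.3 kcal/mol in electronic energy above the separated molecules at B3LYP-D3(BJ)/def2-SVP in the gas phase on the endo meta path. Beside them stand a barrier of 9.0 kcal/mol in electronic energy above the separated molecules at B3LYP-D3(BJ)/def2-SVP in the gas phase on the exo ortho path and a barrier of 7.8 kcal/mol in electronic energy above the separated molecules at B3LYP-D3(BJ)/def2-SVP in the gas phase on the endo ortho path.

And what of the products? In rising order of the reaction energy in electronic energy between the separate, relaxed molecules of the two sides at ωB97M-V/def2-TZVP//B3LYP-D3(BJ)/def2-SVP in the gas phase: the endo meta path, -48.6 kcal/mol, and the endo ortho path, -48.0 kcal/mol, and the exo ortho path, -47.8 kcal/mol, and the exo meta path, -47.6 kcal/mol, about the same.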